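The question is how high the barrier of the step `C/[N:4]=[CH:1]/[CH-:3][N+:8]#[C:7]c1ccc([N+](=O)[O-])cc1>>C[n:4]1[cH:1][cH:3][n:8][c:7]1-c1ccc([N+](=O)[O-])cc1` is, and how much that number depends on what is quoted.

On the left, N4 carries a methyl group and a double bond to C1. C1 bears one hydrogen and is joined to C3, which bears one hydrogen and the formal negative charge. Its neighbour N8 carries the formal positive charge and a triple bond to C7, and C7 bears a phenyl ring with a nitro group in the para position. C7-N4 forms. C1-N4 drops to a single bond, C7-N8 drops to a double bond and C3-C1 gains double-bond character in the same step. The drawn product holds a ring of five atoms. The step drawn here, read from left to right, is a ring closure of a C-imidoyl nitrile ylide to an imidazole.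

What height does the calculation give for the climb to the saddle point? Where does the barrier stand once zero-point energy, enthalpy, free energy, the treatment of low modes and the standard state come in? What do other levels give on the same geometries, and what do the solvent models give?

Here the level is ωB97M-V/def2-TZVP//B3LYP-D3(BJ)/def2-SVP in the gas phase, energies are told in electronic energy and a barrier is measured from the reactant at its lowest located minimum, save where something else is named. The calculation finds a barrier that comes to 0.7 kcal/mol above the reactant at its lowest located minimum, in electronic energy at ωB97M-V/def2-TZVP//B3LYP-D3(BJ)/def2-SVP in the gas phase.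

Zero-point energy comes first among the other kinds of energy, with a barrier that comes to 0.6 kcal/mol above the reactant at its lowest located minimum, in electronic energy with zero-point energy at ωB97M-V/def2-TZVP//B3LYP-D3(BJ)/def2-SVP in the gas phase.

The enthalpy of activation is the difference in enthalpy between the saddle point and the reactant, each taken as its electronic energy with the zero-point and thermal terms added.

Enthalpy brings a barrier that comes to 0.0 kcal/mol above the reactant at its lowest located minimum, in enthalpy at ωB97M-V/def2-TZVP//B3LYP-D3(BJ)/def2-SVP in the gas phase.

Free energy enters next, with a barrier that comes to 1.8 kcal/mol above the reactant at its lowest located minimum, in free energy (harmonic, 1 atm) at ωB97M-V/def2-TZVP//B3LYP-D3(BJ)/def2-SVP in the gas phase.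

Grimme's treatment of the low modes gives a barrier that comes to 1.4 kcal/mol above the reactant at its lowest located minimum, in free energy (low modes after Grimme, 1 atm) at ωB97M-V/def2-TZVP//B3LYP-D3(BJ)/def2-SVP in the gas phase.

The change of standard state closes this series, with a barrier that comes to 1.8 kcal/mol above the reactant at its lowest located minimum, in free energy (harmonic, 1 M) at ωB97M-V/def2-TZVP//B3LYP-D3(BJ)/def2-SVP in the gas phase.

The geometries now stay fixed and the method changes. Level after level on the same structures (the saddle point and the minima on both sides, from B3LYP-D3(BJ)/def2-SVP), the barrier in electronic energy above the reactant at its lowest located minimum in the gas phase reads 1.2 kcal/mol at B3LYP-D3(BJ)/def2-SVP, 0.8 kcal/mol at B3LYP-D3(BJ)/6-31G(d), 1.3 kcal/mol at PBE0-D3(BJ)/def2-SVP and 0.7 kcal/mol at ωB97M-V/def2-TZVP.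

Two solvents remain. For the first, the barrier, counted from the reactant at its lowest located minimum, rises by 1.1 kcal/mol on the way from the gas phase into the SMD (solvation model based on density) continuum model of acetonitrile, at B3LYP-D3(BJ)/def2-SVP, in electronic energy. For the second, the barrier, counted from the reactant at its lowest located minimum, moves by 0.6 kcal/mol on the way from the gas phase into the SMD (solvation model based on density) continuum model of toluene, at B3LYP-D3(BJ)/def2-SVP, in electronic energy: the two values count as about the same.

What remains is where the step leads. The closure has a reaction energy of -58.3 kcal/mol between the minima at the two ends of the path, in electronic energy at B3LYP-D3(BJ)/def2-SVP in the gas phase. The step has a reaction energy of -67.9 kcal/mol between the minima at the two ends of the path, in electronic energy at ωB97M-V/def2-TZVP//B3LYP-D3(BJ)/def2-SVP in the gas phase.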